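How far along its path does the saddle point of this step lie, and where does that put it among the steps of its class?

The ring of atoms in which the bonds change belongs to this reaction, `C1C[C@@H:5]([O:7][CH:2]=[O:3])[CH2:8]C1>>[OH:3][CH:2]=[O:7].C1C[CH:5]=[CH:8]C1`, and at the saddle point it has six members: C8, H8, O3, C2, O7 and C5, in that order around the ring, with C5 closing back onto C8. As drawn, from left to right, this step is an ester pyrolysis (syn elimination of an acid from a carboxylic or carbonic ester).

Let us take the structures slowly. On the left stands one molecule, `O=COC1CCCC1`, cyclopentyl formate: a saturated carbocycle of five carbons with a formate ester group on one of them. On the right stand two molecules, formic acid, `O=CO`, and cyclopentene, `C1=CCCC1`. Nothing enters from outside, so every atom of the products is already present in the reactant.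

Now the bonds, one at a time. Start at the hydrogen. H8 sits on C8 in the reactant and on O3 in the acid, so H8-C8 breaks and H8-O3 forms. The other bond that breaks is C5-O7, which joins the ester oxygen to the ring. Two bonds break, then, and one forms. Three bonds change their order. C8-C5 rises to a double bond, and this is the double bond of cyclopentene. O7-C2 rises to a double bond and C2-O3 drops to a single bond, so the two oxygens trade roles: O3, the carbonyl oxygen of the ester, ends as the hydroxyl oxygen of formic acid, and O7, the oxygen bound to the ring in the ester, ends as its carbonyl oxygen.

What sits at the reacting atoms? C5 is a ring carbon; it bears O7, one hydrogen and two ring carbons, C8 among them. C8 is a ring methylene: it bears H8, a second hydrogen, C5 and a neighbouring ring methylene. C2 bears a single hydrogen besides its two oxygens, so the acyl end of the ester carries no carbon substituent. The cyclopentane ring carries no group other than the ester, and its other three ring atoms are plain methylene groups.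

Counted from the minimum at the reactant end of the path, the energies are electronic, at B3LYP-D3(BJ)/def2-SVP in the gas phase; how far a bond has come is measured by the share made of its change in Wiberg bond order from end to end of the path. The step has a barrier of 39.4 kcal/mol and a reaction energy of +7.7 kcal/mol. The saddle point has H8-O3 at 1.35 Å (bond order 0.33), H8-C8 at 1.28 Å (bond order 0.49) and C5-O7 at 2.11 Å (bond order 0.29). The 54 steps of its class, computed alike, have a median of 53% for how far the three forming and breaking bonds have come at the saddle point, and eight of ten lie between 50% and 55%; here it is 53% on the mean: this step lies inside that span. Of these steps the half with a reaction energy of +9.6 kcal/mol or under has its saddle points at a median of 52%, the other half at 54%: in this class the two halves do not part clearly; this step is of the less uphill half. The 87 classes computed alike, cut in three by their median reaction energies: in the most downhill third (-107.9 kcal/mol to -31.5 kcal/mol) the classes' saddle points lie at a median of 27%, in the middle third at 39%, in the third at the uphill end (-9.5 kcal/mol to +39.7 kcal/mol) at 51%; this step's class, at +9.6 kcal/mol, is of the last third; for related steps textbooks know this direction, the more downhill the earlier the saddle point, as the Hammond postulate.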